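`CO[C:4](=[CH2:5])[O:9][CH2:1][C:3](N(C)C)=[CH2:2]`

C5-C2 has to be made and O9-C1 has to be broken, in the same step, within one open-chain molecule. That molecule is the reactant `CO[C:4](=[CH2:5])[O:9][CH2:1][C:3](N(C)C)=[CH2:2]`. Its six reacting atoms lie along a single chain: the methylene end C5 is double-bonded to C4, C4 is singly bonded to O9, O9 is singly bonded to the methylene carbon C1, C1 is singly bonded to C3, and C3 is double-bonded to the methylene end C2. Two groups sit on this chain. C4 carries a methoxy group beside its bonds to C5 and O9, so this carbon bears two oxygens. C3 carries a dimethylamino group beside its bonds to C1 and C2. C1, C2 and C5 each carry two hydrogens and no other substituent.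

The other bonds of the chain change as drawn: C4-O9 rises to a double bond, C1-C3 rises to a double bond, C5-C4 drops to a single bond, and C3-C2 drops to a single bond. The product is `CO[C:4]([CH2:5][CH2:2][C:3](N(C)C)=[CH2:1])=[O:9]`, an isomer of the reactant and again an open chain. C4 is now the carbon of an ester group: it holds O9 as its carbonyl oxygen and keeps the methoxy group. O9 links two carbons in the reactant and is bonded to C4 alone in the product. C5 and C2 are now two adjacent methylene carbons that link C4 to C3. C3 keeps the dimethylamino group and is double-bonded to the methylene end C1. The ester group and the dimethylamino-bearing carbon thus stand at the two ends of that methylene pair. At the transition state the six reacting atoms form a ring, and its shape is a boat.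

33 reactions that we have computed ourselves make up a card of this reaction's class: each, as drawn, a Claisen-type [3,3]-sigmatropic rearrangement of an allyl vinyl or allyl aryl ether, sulfide or amine, each with a path that joins its two ends; all of them are computed here along the path that passes through a boat-shaped saddle point, and start from a 2,5-disubstituted allyl vinyl ether. At ωB97M-V/def2-TZVP//B3LYP-D3(BJ)/def2-SVP in the gas phase, all energies are electronic; a barrier counts from the minimum at the reactant end of the path. The card's barriers have a median of 26.2 kcal/mol; eight of ten lie between 18.7 kcal/mol and 28.8 kcal/mol. How far such an estimate carries, the members show: left out in turn and given the median of the others, they are missed by 2.9 kcal/mol on the mean; for 55% of them the estimate lies within two kcal/mol. This reaction's own estimate, made without it, is 26.2 kcal/mol. Its calculated barrier is 29.9 kcal/mol. That lies over the upper end of the span of the card's middle eight tenths. The estimate is 3.7 kcal/mol too low; this miss is larger than the card's mean error, 2.9 kcal/mol. At the saddle point, for C5-C2 eight of ten of the card's reactions have 2.25 Å to 2.55 Å, the card estimates 2.48 Å, and the calculation gives 2.52 Å; for O9-C1 eight of ten of the card's reactions have 1.69 Å to 1.90 Å, the card estimates 1.83 Å, and the calculation gives 1.90 Å. Judged by how far the bond changes have come, the transition state is early.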